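In `CCC(=O)[C:1]1=[CH:4][CH2:3]S[CH2:7]1>>CCC(=O)[c:1]1[cH:4][cH:3]s[cH:7]1.[H][H]`, the two carbons that lose hydrogen, C7 and C3, are methylene carbons on either side of the ring sulfur. C7 is also bonded to C1, which carries the propanoyl group and a double bond to C4, and C3 is bonded to C4. As drawn, from left to right, this step is a loss of dihydrogen from a five-membered ring (a 1,4-elimination across the ring). The H3-C3 and C7-H7 bonds break and the H3-H7 bond forms, which releases dihydrogen and leaves the thiophene ring of the product. Within the ring, C3-C4 and C1-C7 gain double-bond character and C4-C1 drops to a single bond.

From the structures one would expect both hydrogens to leave together through one tight cyclic transition state. The forecaster reasoned that two strong bonds to hydrogen would be partly broken before the H3-H7 bond and the new ring could pay back. The forecaster mistakenly judged the propanoyl group, which sits on C1 right next to C7, to be remote from the breaking bonds. The forecaster reasoned that trading those two bonds for the H3-H7 bond and a new pi bond would be costly. It thought the stabilisation of the thiophene ring smaller than that of benzene, so the step should be clearly endothermic.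

Throughout, the level is ωB97M-V/def2-TZVP//B3LYP-D3(BJ)/def2-SVP in the gas phase, the energies are given in electronic energy and a barrier is counted from the reactant at its lowest located minimum, unless something else is named. The calculation finds a 62.8 kcal/mol barrier at ωB97M-V/def2-TZVP//B3LYP-D3(BJ)/def2-SVP in the gas phase, in electronic energy, above the reactant at its lowest located minimum for this saddle point. The blind forecast of 44.0 kcal/mol for the barrier in electronic energy above the reactant at its lowest located minimum at ωB97M-V/def2-TZVP//B3LYP-D3(BJ)/def2-SVP in the gas phase turned out 18.8 kcal/mol too low. The same structures serve for a comparison of levels, and on the geometries optimised at B3LYP-D3(BJ)/def2-SVP, the saddle point's and those of the minima on both sides, the barrier in electronic energy above the reactant at its lowest located minimum in the gas phase comes to 59.7 kcal/mol at B3LYP-D3(BJ)/def2-SVP, 59.5 kcal/mol at PBE0-D3(BJ)/def2-SVP, 65.7 kcal/mol at ωB97X-D/6-311+G(d,p) and 62.8 kcal/mol at ωB97M-V/def2-TZVP. From B3LYP-D3(BJ)/def2-SVP to PBE0-D3(BJ)/def2-SVP//B3LYP-D3(BJ)/def2-SVP the barrier, counted from the reactant at its lowest located minimum, moves by 0.2 kcal/mol: the two values count as about the same; both barriers are in electronic energy in the gas phase. From B3LYP-D3(BJ)/def2-SVP to ωB97X-D/6-311+G(d,p)//B3LYP-D3(BJ)/def2-SVP the barrier, counted from the reactant at its lowest located minimum, rises by 6.0 kcal/mol; both barriers are in electronic energy in the gas phase.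

The next question is where the step leads. The step has a reaction energy of 14.5 kcal/mol at ωB97M-V/def2-TZVP//B3LYP-D3(BJ)/def2-SVP in the gas phase, in electronic energy, between the minima at the two ends of the path. The geometry's own level yields a reaction energy of 14.2 kcal/mol at B3LYP-D3(BJ)/def2-SVP in the gas phase, in electronic energy, between the minima at the two ends of the path. A further value is a reaction energy of 15.3 kcal/mol at ωB97M-V/def2-TZVP//B3LYP-D3(BJ)/def2-SVP in the gas phase, in electronic energy, between the separate, relaxed molecules of the two sides. The blind forecast of 13.0 kcal/mol for the reaction energy in electronic energy between the separate, relaxed molecules of the two sides at ωB97M-V/def2-TZVP//B3LYP-D3(BJ)/def2-SVP in the gas phase turned out 2.3 kcal/mol too low.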